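The forecaster saw only drawings: the alcohol `COC[CH:5]([OH:6])[CH2:3]C`, the two products `COC[CH:5]=[O:6]` and `C[CH3:3]`, and the list of bonds that change. It saw no energy, no distance and no optimised geometry.

What the drawings say is plain enough. C5 carries the hydroxyl group, a methoxymethyl group and the ethyl chain that begins at C3. In the step, C3-H6 forms, O6-H6 breaks and C5-C3 breaks. C5 and O6 stay joined and end up as the carbonyl group of the aldehyde, while C3 leaves with its methyl neighbour and with H6 as ethane. The reacting atoms O6, H6, C3 and C5 close a ring of four atoms at the transition state.

From this the forecaster reasoned toward a barrier. It reasoned that the hydrogen would have to cross inside a tight ring, although such a transfer should run best along a straight line. The forecaster thought that the bond from oxygen to hydrogen would be costly to give up, and, mistakenly, that the bond between the two saturated carbons should get no help from any radical or ionic stabilisation, when in fact the hydroxyl oxygen can stabilise radical or positive character at C5. The forecaster judged that the methoxymethyl group would take only a small amount off the barrier, since its ether oxygen was thought to sit too remote from C5 to support positive character there. The methyl group on C3 was expected to matter marginally. On the geometry, the forecaster pictured a carbon-carbon bond that would be stretched but still some way from broken, and it pictured the hydrogen roughly midway in its transfer. The forecaster concluded that the transition state should be central.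

Now to the optimised saddle point, starting with the hydrogen in flight. The bond it leaves begins with O6-H6 measuring 0.97 Å at the reactant end of the path. The calculation finds O6-H6 measuring 1.36 Å at the transition state and C3-H6 measuring 1.36 Å. The forecast of 1.45 Å for C3-H6 is 0.09 Å longer than the calculated value and counts as a hit. For reference, the finished ethane has C3-H6 measuring 1.10 Å at the product end of the path.

The carbon-carbon bond comes next. The alcohol starts with C5-C3 measuring 1.53 Å at the reactant end of the path, and the saddle point has C5-C3 measuring 1.96 Å at the transition state. On this distance, the forecast of 2.10 Å for C5-C3 is 0.14 Å longer than the calculated value and counts as a hit.

How far has each bond come? A word on terms: by bond order is meant the Wiberg bond order in the IAO basis, by charge the IAO charge, at B3LYP-D3(BJ)/def2-SVP. Counted that way, O6-H6 has made 75% of its change in bond order at the transition state, and C5-C3 has made 52% of its change in bond order. For the new bond to carbon, C3-H6 has made 30% of its change in bond order. Over the set, the three forming and breaking bonds have made 52% of their change in bond order on average. As to where the saddle point lies, the blind forecast that the transition state would be central holds: the saddle point is central.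

The height of the climb is what remains. For the convention, energies are given in electronic energy at ωB97M-V/def2-TZVP//B3LYP-D3(BJ)/def2-SVP in the gas phase, unless something else is named, and a barrier is counted from the minimum at the reactant end of the path. Two other functionals serve as a check on the number. The geometry method itself gives a barrier in electronic energy above the minimum at the reactant end of the path at B3LYP-D3(BJ)/def2-SVP in the gas phase that comes to 86.1 kcal/mol. A second functional returns a barrier in electronic energy above the minimum at the reactant end of the path at M06-2X/def2-TZVP//B3LYP-D3(BJ)/def2-SVP in the gas phase that comes to 88.5 kcal/mol. The products lie at a reaction energy in electronic energy between the minima at the two ends of the path at ωB97M-V/def2-TZVP//B3LYP-D3(BJ)/def2-SVP in the gas phase that comes to 13.0 kcal/mol. The reference method yields a barrier in electronic energy above the minimum at the reactant end of the path at ωB97M-V/def2-TZVP//B3LYP-D3(BJ)/def2-SVP in the gas phase that comes to 88.2 kcal/mol. The blind forecast of 83.0 kcal/mol for the barrier in electronic energy above the minimum at the reactant end of the path at ωB97M-V/def2-TZVP//B3LYP-D3(BJ)/def2-SVP in the gas phase lies 5.2 kcal/mol under the calculated value.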